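The forecaster could see the two structures, the bonds that change, the level and the medium, and it could see no number of the calculation. The reaction as drawn is `C[C:8]1=[N+:9]([O-:1])CCC1.CC(=O)[C:7](C)=[CH2:2]>>CC(=O)[C@:7]1(C)[C@@:8]2(C)CCC[N:9]2[O:1][CH2:2]1`.

As drawn, from left to right, this step is a 1,3-dipolar cycloaddition of a nitrone to an alkene. Partner A is `C[C:8]1=[N+:9]([O-:1])CCC1`, which bears O1, C8 and N9, and partner B is `[CH2:2]=[C:7](C)C(C)=O`, which bears C2 and C7.

What do the drawings themselves say? In partner A, C8 carries a methyl group and shares a five-membered ring with N9. N9 bears a formal positive charge, and O1 on N9 bears a formal negative one. In partner B, C7 carries a methyl group and an acetyl group, and C2 is a terminal methylene. Two bonds form, C8-C7 and O1-C2, and they close a second five-membered ring made of O1, C2, C7, C8 and N9. C8 and C7 both end up quaternary in the product.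

What shape should the saddle point have? The forecaster reasoned that C8-C7 would stay long between two carbons on their way to becoming quaternary. It reasoned that O1-C2 would be fairly short at the terminal methylene. The forecaster pictured a transition state roughly in the middle of the path.

How high should the barrier be? The forecaster reasoned that the methyl groups on both partners would raise it, and that the acetyl group would lower it. The forecaster judged that the barrier would come from the balance of the two.

How long are the two new bonds at the saddle point? The optimised structure, a saddle point with a single imaginary frequency of 460i cm-1, has C8-C7 measuring 2.32 Å at the transition state. The forecast of 2.45 Å for C8-C7 turned out 0.13 Å too long, which counts as a hit. At the oxygen end the computed structure shows O1-C2 measuring 1.81 Å. The forecast of 2.05 Å for O1-C2 turned out 0.24 Å too long. The finished ring has C8-C7 measuring 1.57 Å at the product end of the path and O1-C2 measuring 1.41 Å.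

Is there an intermediate on the way? Along the path the bonds change in one stage. The motion at the saddle point divides between the two new bonds. Of the stretching of the two forming bonds in the imaginary mode, C8-C7 makes up 35%, and of the stretching of the two forming bonds in the imaginary mode, O1-C2 makes up 65%.

How far have the bonds changed by that point? The bond orders are of Wiberg's kind, in the IAO basis and the charges are IAO charges, at B3LYP-D3(BJ)/def2-SVP. The forming bonds show a bond order of 0.33 for C8-C7 at the transition state and a bond order of 0.56 for O1-C2. Among the bonds already present, the calculation has a bond order of 1.31 for C8-N9, a bond order of 1.31 for C7-C2 and a bond order of 1.13 for N9-O1. C8-C7 stands at 36% of its change in bond order, and O1-C2 stands at 57% of its change in bond order. On average the two forming bonds stand at 47% of their change in bond order. The blind forecast that the transition state would be central holds: this is a central transition state.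

Which way does charge move? The frontier orbitals of the free partners come in here. Partner A brings the HOMO of partner A at -5.5 eV at B3LYP-D3(BJ)/def2-SVP and the LUMO of partner A at -0.2 eV at B3LYP-D3(BJ)/def2-SVP. Partner B brings the HOMO of partner B at -6.9 eV at B3LYP-D3(BJ)/def2-SVP and the LUMO of partner B at -1.6 eV at B3LYP-D3(BJ)/def2-SVP. The gap from the HOMO of partner A to the LUMO of partner B at B3LYP-D3(BJ)/def2-SVP, 3.9 eV, is smaller than the gap from the HOMO of partner B to the LUMO of partner A at B3LYP-D3(BJ)/def2-SVP, 6.7 eV. At the saddle point, partner A has given up 0.12 e of charge at the transition state, and partner B has taken up 0.12 e of charge at the transition state.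

What does this shape cost the partners? Energies enter here. The level is ωB97M-V/def2-TZVP//B3LYP-D3(BJ)/def2-SVP in the gas phase, the energies are given in electronic energy and a barrier is counted from the separated molecules, unless something else is named. The path computed for this step runs through the exo saddle point. The electronic distortion energy of partner B at B3LYP-D3(BJ)/def2-SVP in the gas phase, 16.6 kcal/mol, is smaller than that of partner A, 21.5 kcal/mol. Set against this distortion stands an electronic interaction energy of -29.0 kcal/mol between the two distorted partners at the transition state at B3LYP-D3(BJ)/def2-SVP in the gas phase.

What lies at the end of the path? The computed step ends with a reaction energy that comes to -23.6 kcal/mol between the separate, relaxed molecules of the two sides, in electronic energy at ωB97M-V/def2-TZVP//B3LYP-D3(BJ)/def2-SVP in the gas phase.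

How high is the barrier, then? In the calculation, on the geometries optimised at B3LYP-D3(BJ)/def2-SVP, the saddle point's and those of the minima on both sides, the barrier in electronic energy above the separated molecules in the gas phase comes to 9.2 kcal/mol at B3LYP-D3(BJ)/def2-SVP, 11.0 kcal/mol at M06-2X/6-311+G(d,p), 13.5 kcal/mol at M06-2X/def2-TZVP, 15.4 kcal/mol at ωB97X-D/def2-TZVP and 13.0 kcal/mol at ωB97M-V/def2-TZVP. The blind forecast of 19.5 kcal/mol for the barrier in electronic energy above the separated molecules at ωB97M-V/def2-TZVP//B3LYP-D3(BJ)/def2-SVP in the gas phase turned out 6.5 kcal/mol too high.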